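At the reactant end of the path stand two separate molecules, the azide `COC(=O)[N:5]=[N+:6]=[N-:9]` and the alkene `[CH2:7]=[C:3](C)C1CCC1`. In the azide, three nitrogen atoms form a chain, N5, N6 and N9, joined by two double bonds as drawn. N6, the central atom of the chain, bears a formal positive charge, and N9, at one terminus, a formal negative charge. N5, at the other terminus, carries the methoxycarbonyl group. In the alkene, C3 and C7 share the double bond. C7 is a methylene end with two hydrogen atoms, and C3 carries a methyl group and a cyclobutyl ring of four carbon atoms.

The step as drawn is `COC(=O)[N:5]=[N+:6]=[N-:9].C[C:3](C1CCC1)=[CH2:7]>>COC(=O)[N:5]1[N:6]=[N:9][C@:3](C)(C2CCC2)[CH2:7]1`. The step drawn here, read from left to right, is a 1,3-dipolar cycloaddition of an azide to an alkene. Two bonds form, N5-C7 and N9-C3, and each joins a terminus of the nitrogen chain to one carbon atom of the alkene. The product `COC(=O)[N:5]1[CH2:7][C@@:3](C)(C2CCC2)[N:9]=[N:6]1` holds N5, N6, N9, C3 and C7 in a ring of five atoms, with the methoxycarbonyl group still on N5 and the methyl group and the cyclobutyl ring still on C3. In the drawing, N5-N6 drops to a single bond, and C7-C3 drops to a single bond.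

Two conventions hold from here on. The setting, unless another is named: electronic energy, B3LYP-D3(BJ)/def2-SVP, the gas phase, with a barrier measured from the complex of the two partners. By bond order is meant the Wiberg bond order in the IAO basis, by charge the IAO charge.

Where on the path does the transition state lie? The transition state lies at 43% of the stretch of the path in which the bonds change. The atoms to look at there are N5 and C7, and N9 and C3. The point at 43% of the stretch of the path in which the bonds change has an electronic energy at B3LYP-D3(BJ)/def2-SVP in the gas phase of 21.5 kcal/mol above the complex of the two partners, with 2.18 Å for N5-C7 (bond order 0.30), 2.17 Å for N9-C3 (0.33).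

How high is the barrier? The calculation gives a barrier that comes to 21.5 kcal/mol above the complex of the two partners, in electronic energy at B3LYP-D3(BJ)/def2-SVP in the gas phase. Beside it stands a barrier that comes to 26.8 kcal/mol above the complex of the two partners, in electronic energy at ωB97M-V/def2-TZVP//B3LYP-D3(BJ)/def2-SVP in the gas phase.

How far have the forming bonds come at the transition state? Early or late is judged here by the bond orders: on average the two forming bonds have come 33% of their way at the transition state (early under 40%, late over 60%), which makes it early; the place on the way, in per cent of the stretch, is a second measure. Along the path the bonds change in one stage.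

Next the eye goes back to N5-C7 and N9-C3. The point at 100% of the stretch of the path in which the bonds change has an electronic energy at B3LYP-D3(BJ)/def2-SVP in the gas phase of 10.3 kcal/mol below the complex of the two partners, with 1.58 Å for N5-C7 (bond order 0.91), 1.56 Å for N9-C3 (0.91). At 100% of that stretch the path is not yet at its end: the energy there lies 12.4 kcal/mol above the minimum at the product end of the path. The step has a reaction energy of -22.7 kcal/mol between the minima at the two ends of the path, in electronic energy at B3LYP-D3(BJ)/def2-SVP in the gas phase.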